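What the forecaster could see was the pair of drawn reactants, `[H]/[N:9]=[C:5](\C)CC` and `N[CH:2]([OH:4])[CH3:1]`, the pair of products, `N[CH:2]=[O:4]` and `CC[C:5](C)([NH2:9])[CH3:1]`, and the list of bonds that change. What it could not see was any number: no geometry of the saddle point, no bond order, no energy. The drawn structures say this much. C1 is a methyl group bonded to C2 in the reactant and to C5 in the product. The bond C2-C1 breaks and the bond C1-C5 forms. H4 is bonded to O4 in the reactant and to N9 in the product. The bond O4-H4 breaks and the bond H4-N9 forms. C2-O4 rises to a double bond, and C5-N9 drops to a single bond. The six reacting atoms form a ring at the transition state.

From this the forecaster reasoned toward a barrier. It reasoned that the methyl group would set the cost. A saturated carbon, the forecaster argued, has neither a lone pair nor a pi system with which it could keep a partial bond to C2 and to C5 at once. The forecaster expected bonding to be lost at C1 for that reason, and it expected the shift of an alkyl group to cost more than the corresponding shift of a hydrogen atom.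

On the hydrogen H4, the forecaster reasoned that N9 would become more basic only as C1 bonds to C5. It therefore expected the transfer of H4 to be tied to the motion of the carbon atoms. O4-H4 should then be stretched beyond its normal length at the saddle point, and H4-N9 should be long but clearly forming. With bond making and bond breaking of both kinds pictured at about the same stage, the forecaster expected a central transition state.

The RGD1 data set reports no path followed from this saddle point at a DFT level; it assigned the saddle point to this reaction with a trained classifier. The saddle point and the energies are the set's: electronic energies at B3LYP-D3/TZVP in the gas phase, each side as the set optimised it, each molecule on its own. Ours, at B3LYP-D3(BJ)/def2-SVP on the set's geometries, are the bond orders (Wiberg, IAO basis) and the IAO charges.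

The geometry of the six-membered ring comes before the energies. For the two bonds at the migrating methyl group, the optimised saddle point has C2-C1 at 2.29 Å at the transition state and C1-C5 at 2.74 Å. The forecaster committed to no length for either of them. For the bond that H4 gives up, the same structure shows O4-H4 at 1.47 Å. On this oxygen-side distance, the forecast of 1.16 Å for O4-H4 was 0.31 Å too short. On the nitrogen side the structure has H4-N9 at 1.09 Å. The forecast of 1.32 Å for H4-N9 was 0.23 Å too long.

The bond orders describe the same still picture in another currency. At the methyl group, C2-C1 stands at 60% of its change in bond order, and C1-C5 stands at 22% of its change in bond order. At the hydrogen, O4-H4 stands at 76% of its change in bond order, and H4-N9 stands at 73% of its change in bond order. Among the pairs that can be compared, at the transition state, C1-C5 is less advanced than C2-C1, and at the transition state, C1-C5 is less advanced than H4-N9. These bonds are thus further apart in their progress than the forecaster expected when it pictured them at about the same stage. The two bonds that only change their order show a bond order of 1.42 for C2-O4 at the transition state and a bond order of 1.55 for C5-N9. Over the whole ring, on average the four forming and breaking bonds stand at 58% of their change in bond order. Regarding the position of the saddle point between the two sides, the blind forecast that the transition state would be central holds: the transition state is central.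

The energies remain. Between the two sides the data set has a -17.6 kcal/mol reaction energy. For the way back it has a 70.2 kcal/mol reverse barrier above the separate products. In the forward direction the calculation finds a barrier above the separate reactants that comes to 52.6 kcal/mol. As to this height, the blind forecast of 52.0 kcal/mol for the barrier was 0.6 kcal/mol too low, which counts as a hit. A second calculation, at the more reliable ωB97M-V/def2-TZVP//B3LYP-D3(BJ)/def2-SVP and with each molecule at its lowest located minimum, gives this step a forward barrier of 61.5 kcal/mol.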